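In `CCOC(=O)[C:6]1=[CH:5][CH:8]=[CH:4][C@@:9]1(C)[C:2](=O)OC>>CCOC(=O)[C@:6]1([C:2](=O)OC)[CH:5]=[CH:8][CH:4]=[C:9]1C`, the bond C2-C6 has to be made and the bond C2-C9 has to be broken. The step drawn here, read from left to right, is a [1,5]-sigmatropic shift of an acyl group around a cyclopentadiene ring. The reactant `CCOC(=O)[C:6]1=[CH:5][CH:8]=[CH:4][C@@:9]1(C)[C:2](=O)OC` has a five-membered carbocycle built from C6, C5, C8, C4 and C9. Its two ring double bonds join C6 to C5 and C8 to C4, and C5-C8 is drawn as a single bond. C9 is the one saturated ring atom and stands between C4 and C6. It carries a methyl group and a methoxycarbonyl group, whose carbonyl carbon is C2. With four different carbon substituents, C9 is a stereocentre, and its configuration is drawn. C6, the ring neighbour of C9, is an alkene carbon and carries an ethoxycarbonyl group. C5, C8 and C4 each carry one hydrogen. The acyl carbon C2 keeps its carbonyl oxygen and its methoxy group, and the ethoxycarbonyl and methyl groups stay on their ring atoms. In the ring, C6-C5 drops to a single bond and C8-C4 drops to a single bond, while C5-C8 rises to a double bond and C9-C4 rises to a double bond. No atom enters or leaves, so reactant and product are isomers, and the ring stays five-membered. In the product `CCOC(=O)[C@:6]1([C:2](=O)OC)[CH:5]=[CH:8][CH:4]=[C:9]1C`, C6 is the saturated ring atom and a stereocentre, bearing the ethoxycarbonyl group and the methoxycarbonyl group side by side, and C9 is an alkene carbon bearing the methyl group. On geometries from B3LYP-D3(BJ)/def2-SVP throughout: electronic energies in the gas phase, with barriers from the reactant at its lowest located minimum. From B3LYP-D3(BJ)/def2-SVP to B3LYP-D3(BJ)/def2-TZVP this step's barrier goes from 33.6 kcal/mol to 34.3 kcal/mol: by +0.7 kcal/mol. That move has a median of +0.3 kcal/mol in its class (60 steps computed alike) and runs from -0.4 kcal/mol to +1.1 kcal/mol in eight of ten: this step lies inside that span. The class's median move, +0.3 kcal/mol, is small: what counts on a next step of this class computed alike is the allowance: the barrier at B3LYP-D3(BJ)/def2-SVP with the median added came within 0.8 kcal/mol of the barrier at B3LYP-D3(BJ)/def2-TZVP in eight of ten or more of these steps. On this step itself 33.6 kcal/mol with the median added gives 33.9 kcal/mol, 0.4 kcal/mol from the 34.3 kcal/mol at B3LYP-D3(BJ)/def2-TZVP: within that allowance.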